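Six atoms make up the ring in which the bonds change. Four of them sit in the five-membered ring of `C[c:4]1o[c:3](C)[cH:9][cH:8]1`: C3, C9, C8 and C4, with a methyl group on each of C3 and C4 and a hydrogen on each of C8 and C9. The other two are the carbonyl pair of `CCOC[CH:7]=[O:5]`: C7, which carries a hydrogen and the ethoxymethyl group, and O5. Read round the ring: C3, C9, C8, C4, C7, O5, and back to C3. Two links close it, and those are the new bonds: C4-C7 forms, and C3-O5 forms.

Written out for the exo case, the whole change is `C[c:4]1o[c:3](C)[cH:9][cH:8]1.CCOC[CH:7]=[O:5]>>CCOC[C@H:7]1[C@@:4]2(C)O[C@:3](C)([CH:9]=[CH:8]2)[O:5]1`. Reading the two sides of that drawing, C8-C9 rises to a double bond, while C4-C8 drops to a single bond, C9-C3 drops to a single bond and C7-O5 drops to a single bond. The ring oxygen of the starting molecule stays on C3 and C4 and ends up as a one-atom bridge between them. C3 and C4 become the bridgeheads of a bicyclic frame, joined by that oxygen, by the C8-C9 link with its double bond, and by the O5 and C7 pair.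

So where is the fork? Not in the bonds. Both paths make the same two bonds from the same two molecules. They go by different names: the exo path ends in `CCOC[C@@H:7]1[O:5][C@@:3]2(C)[CH:9]=[CH:8][C@:4]1(C)O2`, the endo path in `CCOC[C@@H:7]1[O:5][C@:3]2(C)[CH:9]=[CH:8][C@@:4]1(C)O2`. The connections in these two products are identical; the stereo marks at C3 and C4 are swapped, and C7 is written alike.

Two things to fix before any number. Unless the sentence names something else, read every energy as electronic energy at ωB97M-V/def2-TZVP on geometries from B3LYP-D3(BJ)/def2-SVP in the gas phase and every barrier as measured from the separated molecules. Also, the bond orders are of Wiberg's kind, in the IAO basis, at B3LYP-D3(BJ)/def2-SVP.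

Now what is open. At each transition state, which of C4-C7 and C3-O5 has come further? Where on its path does each transition state stand? How high is each barrier? And what does each path give as a reaction energy?

Start on the exo path, with the two new bonds: at the exo transition state, C4-C7 is further along than C3-O5. On to the endo path, with the same labels and the same question: C4-C7 is further along than C3-O5 at the endo transition state. As for the place of these saddle points on the way from molecules to product, in the calculation the transition state is central in both paths. Setting the two paths next to each other on bond progress, the two paths are about the same in the mean share of their change in bond order that the two forming bonds have made, the share of its change in bond order that C4-C7 has made, the share of its change in bond order that C3-O5 has made and the synchronicity, all at the transition state.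

That leaves the energies, and the barrier question comes up now. From the exo path to the endo path the barrier in electronic energy above the separated molecules at ωB97M-V/def2-TZVP//B3LYP-D3(BJ)/def2-SVP in the gas phase goes down by 3.9 kcal/mol, from 22.2 kcal/mol to 18.3 kcal/mol. For the verdict in these notes: the endo path is favoured over the exo path, of the paths computed.

Next, the product side of each path. The exo path has a reaction energy on the exo path of -2.6 kcal/mol in electronic energy between the separate, relaxed molecules of the two sides at ωB97M-V/def2-TZVP//B3LYP-D3(BJ)/def2-SVP in the gas phase. The endo path has a reaction energy on the endo path of -3.6 kcal/mol in electronic energy between the separate, relaxed molecules of the two sides at ωB97M-V/def2-TZVP//B3LYP-D3(BJ)/def2-SVP in the gas phase.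

Back to the barriers a last time, with the functional that gave the structures: the barrier in electronic energy above the separated molecules at B3LYP-D3(BJ)/def2-SVP in the gas phase on the exo path, 19.7 kcal/mol, is higher than that on the endo path, 16.2 kcal/mol.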